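`C/[CH:9]=[CH:5]/[O:1][B:3](C)C.C[CH:8]=[O:2]`

Start with what the drawing puts around the reacting atoms. C9 carries a methyl group and is double-bonded to C5, C5 carries O1, and O1 carries B3 with its two methyl groups. In the other molecule, C8 carries a methyl group and a hydrogen and is double-bonded to O2. Here is the whole step: `C/[CH:9]=[CH:5]/[O:1][B:3](C)C.C[CH:8]=[O:2]>>C[C@H:9]([CH:5]=[O:1])[C@@H:8](C)[O:2][B:3](C)C`. As drawn, from left to right, this step is an aldol addition of a boron enolate to an aldehyde over a ring of six in which boron passes from the enolate's oxygen to the aldehyde's. Which bonds change? C9-C8 forms, B3-O2 forms and O1-B3 breaks. C5-O1 rises to a double bond, C9-C5 drops to a single bond and O2-C8 drops to a single bond. At the transition state the reacting atoms form a ring of six, a chair.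

What would you expect from these structures? The forecaster reasoned that electron-poor boron would bind O2 readily and that this would activate C8 toward attack. It reasoned that bond forming and bond breaking would compensate each other and that boron would keep an oxygen throughout. The forecaster concluded that the barrier from the separated molecules should be low but above zero, because the ring would have to organize. For the overall step the forecaster expected a clear release of energy, since single bonds would replace a carbon-carbon and a carbon-oxygen double bond and boron would end on an alkoxide oxygen.

So how high is the barrier? First the convention: barriers are counted from the separated molecules; unless something else is named they are given in electronic energy, in the gas phase, at ωB97M-V/def2-TZVP//B3LYP-D3(BJ)/def2-SVP. For the bare saddle point the calculation finds a barrier in electronic energy above the separated molecules at ωB97M-V/def2-TZVP//B3LYP-D3(BJ)/def2-SVP in the gas phase that comes to 5.4 kcal/mol. The blind forecast of 7.0 kcal/mol for the barrier in electronic energy above the separated molecules at ωB97M-V/def2-TZVP//B3LYP-D3(BJ)/def2-SVP in the gas phase was 1.6 kcal/mol too high, which counts as a hit.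

Now you walk through the kinds of energy. Zero-point energy comes next, and you arrive at a barrier in electronic energy with zero-point energy above the separated molecules at ωB97M-V/def2-TZVP//B3LYP-D3(BJ)/def2-SVP in the gas phase that comes to 8.2 kcal/mol. The enthalpy of activation is the difference in enthalpy between the saddle point and the starting molecules, with zero-point and thermal energy included. For this step you find a barrier in enthalpy above the separated molecules at ωB97M-V/def2-TZVP//B3LYP-D3(BJ)/def2-SVP in the gas phase that comes to 6.7 kcal/mol. And free energy? Here you meet a barrier in free energy (harmonic, 1 atm) above the separated molecules at ωB97M-V/def2-TZVP//B3LYP-D3(BJ)/def2-SVP in the gas phase that comes to 22.6 kcal/mol. Going from electronic energy to free energy (harmonic, 1 atm) at B3LYP-D3(BJ)/def2-SVP in the gas phase raises the barrier, counted from the separated molecules, by 17.2 kcal/mol. Treat the low modes after Grimme and the step stands at a barrier in free energy (low modes after Grimme, 1 atm) above the separated molecules at ωB97M-V/def2-TZVP//B3LYP-D3(BJ)/def2-SVP in the gas phase that comes to 22.3 kcal/mol. What about the standard state? With the harmonic treatment you reach a barrier in free energy (harmonic, 1 M) above the separated molecules at ωB97M-V/def2-TZVP//B3LYP-D3(BJ)/def2-SVP in the gas phase that comes to 20.7 kcal/mol. With the low modes after Grimme you reach a barrier in free energy (low modes after Grimme, 1 M) above the separated molecules at ωB97M-V/def2-TZVP//B3LYP-D3(BJ)/def2-SVP in the gas phase that comes to 20.4 kcal/mol.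

Where does the step lead? The path shows a -13.4 kcal/mol reaction energy in electronic energy between the minima at the two ends of the path at B3LYP-D3(BJ)/def2-SVP in the gas phase. It also shows a -14.2 kcal/mol reaction energy in electronic energy between the minima at the two ends of the path at ωB97M-V/def2-TZVP//B3LYP-D3(BJ)/def2-SVP in the gas phase. The two sides give a -25.0 kcal/mol reaction energy in electronic energy between the separate, relaxed molecules of the two sides at ωB97M-V/def2-TZVP//B3LYP-D3(BJ)/def2-SVP in the gas phase. The blind forecast of -22.0 kcal/mol for the reaction energy in electronic energy between the separate, relaxed molecules of the two sides at ωB97M-V/def2-TZVP//B3LYP-D3(BJ)/def2-SVP in the gas phase was 3.0 kcal/mol too high.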